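`CC(=O)c1ccccc1-[n:9]1[n:4][n:1][c:3](C)[n:8]1`

You need to break C3-N1 and N9-N4, and you need to make no new bond, in this reaction: `CC(=O)c1ccccc1-[n:9]1[n:4][n:1][c:3](C)[n:8]1>>CC(=O)c1ccccc1[N-:9][N+:8]#[C:3]C.[N:4]#[N:1]`. The step drawn here, read from left to right, is a loss of dinitrogen from a 2-substituted tetrazole to a nitrile imine. What do you start from? The reactant `CC(=O)c1ccccc1-[n:9]1[n:4][n:1][c:3](C)[n:8]1` is a five-membered ring of four nitrogens and one carbon, running N9, N4, N1, C3, N8 and closing back on N9. What sits on that ring? N9 carries a benzene ring, and the ring carbon next to the one bonded to N9 carries an acetyl group. C3 carries a methyl group. N4, N1 and N8 carry no substituent, and no atom of the reactant bears a formal charge. How many molecules come out of the one? Two. N4 and N1 leave as dinitrogen, `[N:4]#[N:1]`, with N4-N1 drawn as a triple bond. What remains is the open chain `C[C:3]#[N+:8][N-:9]c1ccccc1C(C)=O`, with N9, N8 and C3 in a row, and C3-N8 is drawn there as a triple bond. Where do the formal charges stand in that chain? N8 bears the positive one and N9 the negative one. The zero of every barrier is the reactant at its lowest located minimum; the level is B3LYP-D3(BJ)/def2-SVP throughout, and the kind of energy is electronic; every structure stays as optimised in the gas phase; a solvent model changes the energy alone. For this step the calculation gives a barrier of 36.6 kcal/mol in the gas phase and of 38.5 kcal/mol in a conductor-like polarizable continuum model of acetonitrile, a shift of +1.9 kcal/mol with the change of medium. Looking at all 274 counted steps of this class, the median of the shifts is +3.0 kcal/mol, and +1.0 kcal/mol to +3.6 kcal/mol is the span of eight in ten; this step is one of the counted; it lies within that span. When a further step of the class is taken up, the estimate of the barrier in the conductor-like model of acetonitrile is the value in the gas phase plus 3.0 kcal/mol, the margin being 2.0 kcal/mol, the span's greatest distance from the median; the margin tells how well the one medium's barrier can stand in for the other's, nothing on the continuum model's accuracy; the margin of this class is larger than half of its median shift (2.0 kcal/mol against 3.0 kcal/mol): in eight of ten counted steps the barrier shifts the same way, by +1.0 kcal/mol at one end and +3.6 kcal/mol at the other. On the present step 36.6 kcal/mol plus 3.0 kcal/mol comes out at 39.6 kcal/mol; in the conductor-like model of acetonitrile the calculation finds 38.5 kcal/mol; the two lie 1.1 kcal/mol apart, inside the margin; without the 3.0 kcal/mol of the rule the gap is 1.9 kcal/mol.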